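The reactant `C[CH:1](C)[CH2:5][S@:7](C)=[O:6]` carries a sulfoxide group. S7 bears a methyl group, the oxygen O6 and the methylene carbon C5. C5 is joined to C1, and C1 holds two methyl groups and the hydrogen H1. The oxygen and H1 therefore belong to one and the same molecule, linked through S7, C5 and C1.

The products are the alkene `[CH2:5]=[C:1](C)C` and `C[S:7][OH:6]`. To get there, H1-C1 breaks, H1-O6 forms and C5-S7 breaks. C1-C5 rises to a double bond, and S7-O6 drops to a single bond. All of this is drawn as one step with one saddle point.

How high is that saddle point, and from where is the height counted? An answer needs a convention, stated once: barriers are counted from the reactant at its lowest located minimum; unless something else is named they are given in electronic energy, in the gas phase, at M06-2X/def2-TZVP//B3LYP-D3(BJ)/def2-SVP.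

Counted in that way, the step has a barrier of 36.8 kcal/mol in electronic energy above the reactant at its lowest located minimum at M06-2X/def2-TZVP//B3LYP-D3(BJ)/def2-SVP in the gas phase.

Is the lowest minimum of the reactant the only place from which to count? The path that leads back from the saddle point ends in a minimum of its own. From there the calculation finds a barrier of 34.4 kcal/mol in electronic energy above the minimum at the reactant end of the path at M06-2X/def2-TZVP//B3LYP-D3(BJ)/def2-SVP in the gas phase.

What do other levels of theory give for the same geometries? With the structures left untouched, the barrier in electronic energy above the reactant at its lowest located minimum in the gas phase, always with the saddle point and the minima on both sides as optimised at B3LYP-D3(BJ)/def2-SVP, comes to 24.8 kcal/mol at B3LYP-D3(BJ)/def2-SVP, 32.6 kcal/mol at B3LYP-D3(BJ)/def2-TZVP, 27.1 kcal/mol at PBE0-D3(BJ)/def2-SVP, 29.9 kcal/mol at ωB97X-D/def2-SVP and 36.8 kcal/mol at M06-2X/def2-TZVP.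

How does each of these stand against the level at which the geometries were optimised? With the functional kept and the basis set changed, going from B3LYP-D3(BJ)/def2-SVP to B3LYP-D3(BJ)/def2-TZVP//B3LYP-D3(BJ)/def2-SVP, in electronic energy in the gas phase, raises the barrier, counted from the reactant at its lowest located minimum, by 7.7 kcal/mol. With the basis set kept and the functional changed, going from B3LYP-D3(BJ)/def2-SVP to PBE0-D3(BJ)/def2-SVP//B3LYP-D3(BJ)/def2-SVP, in electronic energy in the gas phase, raises the barrier, counted from the reactant at its lowest located minimum, by 2.3 kcal/mol. For the other functional in the same basis set, going from B3LYP-D3(BJ)/def2-SVP to ωB97X-D/def2-SVP//B3LYP-D3(BJ)/def2-SVP, in electronic energy in the gas phase, raises the barrier, counted from the reactant at its lowest located minimum, by 5.1 kcal/mol.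

What does a surrounding medium do to the number? Two continuum models were applied to the same structures. For the first of them, going from the gas phase to a conductor-like polarizable continuum model of toluene at B3LYP-D3(BJ)/def2-SVP, in electronic energy, raises the barrier, counted from the reactant at its lowest located minimum, by 1.8 kcal/mol. For the second, going from the gas phase to a conductor-like polarizable continuum model of acetonitrile at B3LYP-D3(BJ)/def2-SVP, in electronic energy, raises the barrier, counted from the reactant at its lowest located minimum, by 3.3 kcal/mol.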